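The bonds to track in `C[Si](C)(C)[C:7]1=[CH:9][CH2:6][O:4][S@@:3](=O)[CH2:2]1>>C[Si](C)(C)[C:7]([CH:9]=[CH2:6])=[CH2:2].O=[S:3]=[O:4]` are C2-S3 and C6-O4, and both have to break. As drawn, from left to right, this step is a retro-hetero-Diels-Alder loss of sulfur dioxide from a sultine to a diene.

Note to self: every other change here is a change of bond order between atoms already joined. The reactant `C[Si](C)(C)[C:7]1=[CH:9][CH2:6][O:4][S@@:3](=O)[CH2:2]1` is a six-membered ring, and walking round it gives C2, S3, O4, C6, C9, C7, then back to C2. S3 and O4 are neighbours in that ring. S3 is the stereocentre as drawn and bears an exocyclic oxygen on a double bond, on top of its ring bonds to C2 and O4. O4 is the ring oxygen, single-bonded to S3 and C6. C2 and C6 are both methylene carbons, and each ties one end of the carbon chain to a different atom of the sulfur-oxygen unit: C2 to S3, C6 to O4. The one carbon-carbon double bond of the ring joins C7 and C9. C9 bears a single hydrogen, and C7 bears the trimethylsilyl group through a carbon-silicon bond.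

Now the changes. With C2-S3 and C6-O4 gone, the four carbons C2, C7, C9 and C6 are left as an open chain. C2-C7 rises to a double bond, C9-C6 rises to a double bond, and C7-C9 drops to a single bond. O4-S3 rises to a double bond. The products are the diene `[CH2:6]=[CH:9][C:7](=[CH2:2])[Si](C)(C)C`, with methylene ends at C2 and C6 and the trimethylsilyl group still on C7, and `O=[S:3]=[O:4]`, where S3 carries O4 and the other oxygen, each on a double bond.

Both barriers are electronic energies in the gas phase, counted from the reactant at its lowest located minimum, on geometries from B3LYP-D3(BJ)/def2-SVP. -2.1 kcal/mol: by so much this step's barrier moves from B3LYP/def2-SVP, 21.6 kcal/mol, to B3LYP-D3(BJ)/def2-SVP, 19.5 kcal/mol. That move has a median of -0.6 kcal/mol in its class (78 steps computed alike) and runs from -2.1 kcal/mol to +0.3 kcal/mol in eight of ten: this step lies at the lower edge of that span. What to allow for on a next step of this class computed alike: 1.5 kcal/mol around the barrier at B3LYP/def2-SVP with the class's median added, as in eight of ten or more of these steps. For this step the sum is 21.0 kcal/mol and the barrier at B3LYP-D3(BJ)/def2-SVP 19.5 kcal/mol: 1.5 kcal/mol apart, within the allowance.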